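Start with what sits on the reacting atoms in `FC(F)(F)[C:1]#[CH:4].C[B:7](Cl)[Cl:2]>>C[B:7](Cl)/[CH:4]=[C:1](/C(F)(F)F)[Cl:2]`. As drawn, from left to right, this step is a haloboration of an alkyne, boron and the halogen adding to one side over four centres. On the left you have two molecules. The alkyne `[CH:4]#[C:1]C(F)(F)F` is terminal: C1 carries the trifluoromethyl group, C4 carries a hydrogen, and a triple bond joins the two carbons. Its partner `C[B:7](Cl)[Cl:2]` has boron at its centre: B7 carries a methyl group and two chlorines, and the one to watch is Cl2. What stands on the right? You find a single molecule, `C[B:7](Cl)/[CH:4]=[C:1](\[Cl:2])C(F)(F)F`, an alkene with boron on one carbon and chlorine on the other. How many bonds are new? Two, and you can name them by reading the labels across the arrow. Which carbon takes which atom? C4-B7 forms at the carbon that bears the hydrogen, and C1-Cl2 forms at the carbon that bears the trifluoromethyl group. And which bond is gone? B7-Cl2 breaks, which means that Cl2 has exchanged boron for carbon. C4-C1 drops to a double bond. Now look at the arrangement across that double bond in the drawing of the product: B7 and Cl2 stand cis, and the trifluoromethyl group stands trans to B7. Throughout this class two molecules become one; everything here is at B3LYP-D3(BJ)/def2-SVP in the gas phase, the geometries and harmonic frequencies too; each reaction energy is the difference between the separate, relaxed molecules of the two sides: what the product side has, less what the reactant side has; 298.15 K, every species an ideal gas at 1 atm. This step's reaction energy: -23.3 kcal/mol in electronic energy, -9.2 kcal/mol in free energy; the correction is +14.1 kcal/mol. +11.7 kcal/mol is the entropy term by itself: two freely moving molecules have become one, which trades translation and rotation for vibration; zero-point energy and thermal enthalpy make up the other +2.4 kcal/mol of the correction. Class aside, over 22,021 computed steps in which two molecules become one, none larger than 28 non-hydrogen atoms, the corrections centre on a median of +18.1 kcal/mol, with four in five between +16.1 kcal/mol and +19.7 kcal/mol; where no class is known, add 18.1 kcal/mol to the electronic reaction energy and keep a margin of 2.0 kcal/mol. That count is mostly of cycloadditions, though, and a whole class of any kind can lie outside its margin, often at about 15 kcal/mol. In this one class 62 steps are counted: median correction +13.7 kcal/mol, four fifths of them between +12.6 kcal/mol and +14.6 kcal/mol; this step's own correction lies inside that range. The finer rule puts the reaction energy in free energy of a further step of the class at its electronic reaction energy plus 13.7 kcal/mol, margin 1.1 kcal/mol, that range's farthest reach from its median; it is the correction's spread that the margin measures: how accurate the reaction energy is at this level is another matter. Worked on this step, the rule by the count of molecules gives -5.2 kcal/mol; computed: -9.2 kcal/mol; 4.0 kcal/mol apart, outside the count's margin of 2.0 kcal/mol. With the class known, -23.3 kcal/mol plus 13.7 kcal/mol comes to -9.6 kcal/mol, which leaves 0.4 kcal/mol to the computed -9.2 kcal/mol, inside the class's margin of 1.1 kcal/mol; here the class's rule comes nearer.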